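`[RhH2+:8]<-1<-2(<-[P:6](C)(c3c(cccc3)[P:3]1(C)C)C)(<-[OH:1]C)<-[CH2:7]=[CH:5]2[C@@H]1[O:4][C@@H]1/C=C/C#CC#CC#CC`

Both sides of this step keep the same rhodium, the ring it forms through P3 and P6, the oxygen ligand that carries H1, the hydride without a label, and the epoxide with O4 and its unsaturated tail: `[RhH2+:8]<-1<-2(<-[P:6](C)(c3c(cccc3)[P:3]1(C)C)C)(<-[OH:1]C)<-[CH2:7]=[CH:5]2[C@@H]1[O:4][C@@H]1/C=C/C#CC#CC#CC>>[RhH+:8]<-1(<-[P:3](C)(C)c2c(cccc2)[P:6]1(C)C)([C@@H:5]([C@@H]1[O:4][C@@H]1/C=C/C#CC#CC#CC)[CH3:7])<-[OH:1]C`. Both energies and geometries were taken from a neural network potential, OrbMol v2. An arrow shows a ligand atom that lends electrons to the metal, and neighbouring carbons with arrows are held side-on as one unit. The ligands on Rh8 at the start include bis(dimethylphosphino)benzene and methanol. Beside them on the left sit H8 and the side-on alkene C5-C7, which carries the epoxide at C5. On the right, C5 sits on Rh8 as an alkyl carbon and C7 has become the end of a methyl group. Watch H8, C5 and C7, the atoms that do the work here. In kind, the step is an insertion of an alkene into one rhodium-hydrogen bond of a cationic dihydride. C7-H8 forms, and Rh8-H8 and Rh8-C7 pass into an agostic contact. The drawing gives connections alone, and it leaves the path open. Must the alkene swing round before H8 can travel? At the start the alkene is already lined up with the bond from Rh8 to H8. How far does H8 get from the metal along the way? Rh8-H8 is 1.58 Å at the outset, 1.63 Å at the top and 1.85 Å at the finish. Where does it settle? C7-H8 is 1.19 Å at the finish. No length is given for C7-H8 at the saddle, where the method is less certain. Does C7 let go of the metal? At the outset Rh8-C7 is 2.28 Å, at the top 2.25 Å, at the finish 2.32 Å. At the end H8 and C7 are held by Rh8 in an agostic contact that is not drawn. What happens at the other alkene carbon and along the old alkene link? Rh8-C5 is 2.17 Å at the top and 2.08 Å at the finish. C5-C7 goes from 1.37 Å through 1.42 Å at the top to 1.50 Å. Do the phosphorus atoms stay put on the metal? Rh8-P6 moves from 2.36 Å through 2.32 Å at the top to 2.23 Å, while Rh8-P3 passes from 2.25 Å at the outset to 2.28 Å at the top and to 2.33 Å at the finish. Does H1 stay near O4 throughout? At the outset the distance H1···O4 is 1.9 Å, at the top 1.9 Å, at the finish 1.8 Å. Now for the energies. OrbMol v2 was fitted to ωB97M-V/def2-TZVPD, and a small network taught at this level on like steps corrected the electronic energies. The whole is a singly charged cation, treated without a counterion. Gas-phase electronic energy is meant, measured from the first minimum. The step takes a climb of 3.6 kcal/mol to the saddle point. The path was followed from a single starting conformer. The step ends 2.0 kcal/mol below its start, leaving 5.6 kcal/mol for the reverse step. Electronic energies hold no zero-point energy, and a hydrogen moves in this step. Forms with the ligands rearranged were not computed.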